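Begin at the reactant end, take nothing on trust, and read the structures as drawn: `CCC[C:6]#[N+:4][CH-:1][C:9](C)=[C:10](C)[CH3:2]>>CCC/[CH:6]=[N:4]/[CH:1]=[C:9](/C)[C:10](C)=[CH2:2]`. The step drawn here, read from left to right, is a [1,6] shift of hydrogen from a methyl group, cis to the dipole on the far carbon of the vinyl group, to the nitrile carbon of a C-vinyl nitrile ylide, giving a 2-azatriene. Go through the left side atom by atom. C6 carries a propyl chain and is triple-bonded to N4, which bears the formal positive charge. C1 is bonded to N4, bears the formal negative charge and is joined to C9. C9 and C10 share a double bond, and each of the two carries a methyl group. C10 also holds a second methyl group, whose carbon is C2, and H2 is one of the three hydrogens on C2.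

Now the right side. The former H2 stands on C6, C2 is a methylene end doubly bonded to C10, C1 is doubly bonded to C9, and no formal charges remain. So H2-C2 breaks and H2-C6 forms. C2-C10 rises to a double bond, C9-C1 rises to a double bond, C10-C9 drops to a single bond, and N4-C6 drops from a triple to a double bond. The drawing gives the two ends; the energy and the road of H2 between them are still open.

Two conventions come in at this point. By bond order is meant the Wiberg bond order in the IAO basis, by charge the IAO charge. Unless something else is named, barriers are counted from the minimum at the reactant end of the path and given in electronic energy, in the gas phase, at B3LYP-D3(BJ)/def2-SVP.

Take H2 between its two carbons. Where does it stand on the climb, as seen from C2 and from C6? 25% of the way along the stretch of the path in which the bonds change, the electronic energy at B3LYP-D3(BJ)/def2-SVP in the gas phase lies 5.8 kcal/mol above the minimum at the reactant end of the path; H2-C6 measures 1.85 Å (bond order 0.10), H2-C2 measures 1.13 Å (0.84).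

H2 has to pass from C2 to C6. The path has a single stage. Where does the transition state lie? The transition state comes at 57% of the stretch of the path in which the bonds change. And how far have H2-C2 and H2-C6 changed at that saddle point? At the transition state the two forming and breaking bonds stand, on average, at 42% of their change in bond order; under 40% counts as early and over 60% as late, so it is central; the per cent of the stretch measures something else, the place on the way.

How high is the climb to it? The calculation gives a barrier that comes to 9.6 kcal/mol in electronic energy above the minimum at the reactant end of the path at B3LYP-D3(BJ)/def2-SVP in the gas phase. Beside it stands a barrier that comes to 13.2 kcal/mol in electronic energy above the minimum at the reactant end of the path at ωB97M-V/def2-TZVP//B3LYP-D3(BJ)/def2-SVP in the gas phase.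

Further along the path, which of C2 and C6 holds the former H2? 74% of the way along the stretch of the path in which the bonds change, the electronic energy at B3LYP-D3(BJ)/def2-SVP in the gas phase lies 2.3 kcal/mol above the minimum at the reactant end of the path; H2-C6 measures 1.15 Å (bond order 0.75), H2-C2 measures 1.64 Å (0.17). At 74% of that stretch the path is not yet at its end: the energy there lies 21.7 kcal/mol above the minimum at the product end of the path. The calculation finds a -19.4 kcal/mol reaction energy in electronic energy between the minima at the two ends of the path at B3LYP-D3(BJ)/def2-SVP in the gas phase.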